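One drawing is all there is to begin with: `C[CH:7]=[N+:6]=[N-:8].COC(=O)[CH:5]=[C:9](C)C>>COC(=O)[C@@H:5]1[C@H:7](C)[N:6]=[N:8][C:9]1(C)C`. The forecaster thought first of a single transition state that closes a five-membered ring. As drawn, from left to right, this step is a 1,3-dipolar cycloaddition of a diazo compound to an alkene. Partner A is `C[CH:7]=[N+:6]=[N-:8]`, which bears N6, C7 and N8, and partner B is `COC(=O)[CH:5]=[C:9](C)C`, which bears C5 and C9. In the drawing, C5 bears the ester group, C9 bears two methyl groups and C7 bears one methyl group.

The forecaster reasoned that C7 would be the electron-rich end of the diazo compound. It expected the ester to make the alkene electron-poor, with the strongest electrophilic character on C9, the carbon remote from the ester. The drawing joins C7 to C5 and N8 to C9. The forecaster argued that this pairing would run against the polarization of the alkene. It also reasoned that N8 would have to approach a fully substituted carbon, and it concluded that the barrier should be clearly raised.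

The forecaster judged the diazo carbon to be the better nucleophile and, mistakenly, C5 to be activated by conjugation, which in fact activates C9 towards a nucleophile. It expected C7-C5 to lead and be noticeably shorter at the transition state, and it expected N8-C9 to lag and stay long. It thought both forming bonds would stay well beyond their final lengths, so it pictured a transition state roughly midway along the path, neither clearly early nor late.

What has to be known before any of this can be tested? An energy needs a convention: unless something else is named, an energy here is an electronic energy with zero-point energy at B3LYP-D3(BJ)/def2-TZVP on geometries from B3LYP-D3(BJ)/def2-SVP in the gas phase, and a barrier is counted from the complex of the two partners. Does the path pause anywhere between its two ends? The path runs in one stage, across a saddle point with a single imaginary frequency of 425i cm-1. How high is that saddle point? The calculation arrives at a barrier in electronic energy with zero-point energy above the complex of the two partners at B3LYP-D3(BJ)/def2-TZVP//B3LYP-D3(BJ)/def2-SVP in the gas phase that comes to 17.9 kcal/mol. The blind forecast of 21.0 kcal/mol for the barrier in electronic energy with zero-point energy above the complex of the two partners at B3LYP-D3(BJ)/def2-TZVP//B3LYP-D3(BJ)/def2-SVP in the gas phase lies 3.1 kcal/mol over the calculated value. What waits on the far side? The ring closes with a reaction energy of -17.3 kcal/mol in electronic energy with zero-point energy between the minima at the two ends of the path at B3LYP-D3(BJ)/def2-TZVP//B3LYP-D3(BJ)/def2-SVP in the gas phase. And which orbitals face each other across the smallest gap? The gap from the HOMO of partner A to the LUMO of partner B at B3LYP-D3(BJ)/def2-SVP, 4.6 eV, is smaller than the gap from the HOMO of partner B to the LUMO of partner A at B3LYP-D3(BJ)/def2-SVP, 5.9 eV.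

Next comes the geometry, one forming bond at a time. How long is the carbon-carbon contact at the saddle point? The optimised structure has a C7-C5 distance of 2.31 Å at the transition state, set beside a C7-C5 distance of 1.55 Å at the product end of the path. The blind forecast of 2.20 Å for C7-C5 at the transition state is 0.11 Å shorter than the calculated value and counts as a hit. And the contact between nitrogen and carbon? Here the structure shows an N8-C9 distance of 2.14 Å, set beside an N8-C9 distance of 1.50 Å at the product end of the path. The blind forecast of 2.55 Å for N8-C9 at the transition state is 0.41 Å longer than the calculated value. The guess that C7-C5 would be the shorter of the two forming bonds does not hold. How is the motion across the saddle point shared out? Of the stretching of the two forming bonds in the imaginary mode, C7-C5 makes up 56%.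

Lengths alone leave the look of the transition state open, and a second measure is needed: the bond orders are of Wiberg's kind, in the IAO basis and the charges are IAO charges, at B3LYP-D3(BJ)/def2-SVP. What happens to the charge on the atoms that meet? The diazo end has -0.23 e on C7 at the reactant end of the path and -0.09 e on C7 at the transition state. Its nitrogen terminus has -0.18 e on N8 at the reactant end of the path and -0.11 e on N8 at the transition state. On the alkene, the carbon with the ester has -0.24 e on C5 at the reactant end of the path and -0.24 e on C5 at the transition state. The carbon with the methyl groups has 0.11 e on C9 at the reactant end of the path and 0.06 e on C9 at the transition state.

How far have the bonds come at the saddle point? The new contacts show C7-C5 with a bond order of 0.31 and N8-C9 with a bond order of 0.35. Inside the partners, the calculation has C7-N6 with a bond order of 1.30, C5-C9 with a bond order of 1.43 and N6-N8 with a bond order of 2.22. As a share of the whole change, C7-C5 stands at 32% of its change in bond order, and N8-C9 stands at 36% of its change in bond order. On average the two forming bonds stand at 34% of their change in bond order. The blind forecast that the transition state would be central does not hold: the transition state is early. For steps of this kind the more reliable ωB97M-V/def2-TZVP puts the reaction energy about 12 kcal/mol lower than B3LYP-D3(BJ)/def2-TZVP does, which would make it about -29 kcal/mol with zero-point energy for this step.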